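`CC/[CH:6]=[N+:8](\C)[CH2-:3].CS[C:7]#[C:1]C`

Both reactions join the same alkyne, `C[C:1]#[C:7]SC`, to the same three-atom unit, in which N8 carries a methyl group and stands between C6 and C3. In the alkyne, C7 carries the methylsulfanyl group and C1 a methyl group. The two reactions are `CC/[CH:6]=[N+:8](\C)[CH2-:3].CS[C:7]#[C:1]C>>CC[C@@H:6]1[N:8](C)[CH2:3][C:7](SC)=[C:1]1C` for the ethyl member and `C[N+:8](=[CH2:6])[CH2-:3].CS[C:7]#[C:1]C>>CS[C:7]1=[C:1](C)[CH2:6][N:8](C)[CH2:3]1` for the hydrogen member. In each, C6-C1 and C3-C7 form, and the product holds a five-membered ring of C6, N8, C3, C7 and C1, with C1 and C7 joined by a double bond.

The one change sits on C6. In the hydrogen member this carbon carries two hydrogens; in the ethyl member an ethyl group replaces one of them. C6 is itself a reacting atom, the one that gains the bond to C1. What does the ethyl group do to the barrier? Does its effect appear at C6-C1 alone, or at C3-C7 as well? Where does each reaction end?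

Energies are given in electronic energy at ωB97M-V/def2-TZVP//B3LYP-D3(BJ)/def2-SVP in the gas phase and a barrier is counted from the separated molecules, unless something else is named. Bond orders are Wiberg bond orders in the IAO basis, at B3LYP-D3(BJ)/def2-SVP. Set side by side, from the hydrogen member to the ethyl member the barrier in electronic energy above the separated molecules at ωB97M-V/def2-TZVP//B3LYP-D3(BJ)/def2-SVP in the gas phase goes down by 2.1 kcal/mol, from -1.5 kcal/mol to -3.6 kcal/mol.

The transition states come next, beginning with the bond that forms on the carbon carrying the change. At that carbon the calculation finds that C6-C1 at the transition state of the ethyl member, 2.59 Å, is longer than that bond at the transition state of the hydrogen member, 2.50 Å. C3 stands at the other end of the three-atom unit, bound to N8. Turning to the remaining measures of the saddle point, the two members are about the same in the C3-C7 distance, the mean share of their change in bond order that the two forming bonds have made and the synchronicity, all at the transition state.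

How do the two forming bonds stand against each other within each member? C6-C1 at the transition state of the hydrogen member, 2.50 Å, is shorter than C3-C7, 2.60 Å, and at the transition state of the hydrogen member, C6-C1 and C3-C7 are about equally far along. C6-C1 at the transition state of the ethyl member, 2.59 Å, and C3-C7, 2.60 Å, are about the same, and C6-C1 and C3-C7 are about equally far along at the transition state of the ethyl member. Where on the path do these saddle points stand? The transition state is early in both members.

In both products C6-N8 has dropped to a single bond. For the whole step, the reaction energy in electronic energy between the separate, relaxed molecules of the two sides at ωB97M-V/def2-TZVP//B3LYP-D3(BJ)/def2-SVP in the gas phase for the hydrogen member, -87.1 kcal/mol, is higher than that for the ethyl member, -93.0 kcal/mol. For comparison, the barrier in electronic energy above the separated molecules at B3LYP-D3(BJ)/def2-SVP in the gas phase for the hydrogen member, -4.2 kcal/mol, is higher than that for the ethyl member, -6.0 kcal/mol.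

And the C6-C1 distance at the transition state, does it go along with the barrier in this pair?

In this pair the lower barrier in electronic energy above the separated molecules at ωB97M-V/def2-TZVP//B3LYP-D3(BJ)/def2-SVP in the gas phase goes with the longer C6-C1 distance at the transition state.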